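I start with what is drawn. The diene is `[CH2:4]=[CH:9]/[CH:3]=[CH:2]/Cl`. Chlorine sits on C2, one end of the four-carbon chain, and C4 at the other end is a plain methylene. The dienophile is `[CH2:1]=[CH:7]C(=O)OCC#N`. C7 bears the ester group, whose oxygen leads on through a methylene to a cyano group, and C1 is the free methylene end. C4-C7 forms and C2-C1 forms, so a six-membered ring closes. C9-C3 rises to a double bond. C4-C9, C3-C2 and C7-C1 each drop to a single bond. The product is `N#CCOC(=O)[C@@H:7]1[CH2:4][CH:9]=[CH:3][C@H:2](Cl)[CH2:1]1`, with stereocentres at C7 and C2.

How high should the climb be? The forecaster reasoned that the ester and the cyano group beyond it pull electron density from the double bond and so ease the addition. It thought that chlorine would neither help nor hurt strongly. On a purely electronic scale it expected a barrier on the low side for a cycloaddition of this kind. For the reaction energy, the forecaster argued that two pi bonds are traded for two sigma bonds, and it expected a strongly negative value trimmed a little by the substituents on the ring.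

Now I need an energy, and a convention comes with it: unless something else is named, an energy here is an electronic energy at ωB97M-V/def2-TZVP on geometries from B3LYP-D3(BJ)/def2-SVP in the gas phase, and a barrier is counted from the separated molecules. The calculation finds a barrier of 14.9 kcal/mol in electronic energy above the separated molecules at ωB97M-V/def2-TZVP//B3LYP-D3(BJ)/def2-SVP in the gas phase. The blind forecast of 18.5 kcal/mol for the barrier in electronic energy above the separated molecules at ωB97M-V/def2-TZVP//B3LYP-D3(BJ)/def2-SVP in the gas phase came out 3.6 kcal/mol too high. The product side comes out with a -48.4 kcal/mol reaction energy in electronic energy between the separate, relaxed molecules of the two sides at ωB97M-V/def2-TZVP//B3LYP-D3(BJ)/def2-SVP in the gas phase. On that quantity, the blind forecast of -38.0 kcal/mol for the reaction energy in electronic energy between the separate, relaxed molecules of the two sides at ωB97M-V/def2-TZVP//B3LYP-D3(BJ)/def2-SVP in the gas phase came out 10.4 kcal/mol too high.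

I change the kind of energy next, one step at a time. Zero-point energy is the vibrational energy that a molecule keeps even in its lowest state. With it included I get a barrier of 16.9 kcal/mol in electronic energy with zero-point energy above the separated molecules at ωB97M-V/def2-TZVP//B3LYP-D3(BJ)/def2-SVP in the gas phase. The enthalpy version is a barrier of 15.9 kcal/mol in enthalpy above the separated molecules at ωB97M-V/def2-TZVP//B3LYP-D3(BJ)/def2-SVP in the gas phase. Then comes a barrier of 31.0 kcal/mol in free energy (harmonic, 1 atm) above the separated molecules at ωB97M-V/def2-TZVP//B3LYP-D3(BJ)/def2-SVP in the gas phase. Treating the low modes differently gives a barrier of 31.4 kcal/mol in free energy (low modes after Grimme, 1 atm) above the separated molecules at ωB97M-V/def2-TZVP//B3LYP-D3(BJ)/def2-SVP in the gas phase. Changing the standard state as well leaves a barrier of 29.5 kcal/mol in free energy (low modes after Grimme, 1 M) above the separated molecules at ωB97M-V/def2-TZVP//B3LYP-D3(BJ)/def2-SVP in the gas phase.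

Last, I ask from where the count starts. The same saddle point also has a barrier of 18.6 kcal/mol in electronic energy above the complex of the two partners at ωB97M-V/def2-TZVP//B3LYP-D3(BJ)/def2-SVP in the gas phase. In free energy it has a barrier of 23.0 kcal/mol in free energy (harmonic, 1 atm) above the complex of the two partners at ωB97M-V/def2-TZVP//B3LYP-D3(BJ)/def2-SVP in the gas phase.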